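`O=c1o[cH:9][cH:3][cH:6][cH:2]1.Cc1ccc([CH:7]=[CH2:5])cc1>>Cc1ccc([C@H:7]2[C@@H:2]3C(=O)O[C@@H:9]([CH:3]=[CH:6]3)[CH2:5]2)cc1`

`O=c1o[cH:9][cH:3][cH:6][cH:2]1.CC(=O)N(C)[CH:7]=[CH2:5]>>CC(=O)N(C)[C@@H:7]1[C@H:2]2C(=O)O[C@H:9]([CH:3]=[CH:6]2)[CH2:5]1`

Taken from left to right as drawn, each of the two reactions is a Diels-Alder reaction of a 2-pyrone with an alkene.

The single change between the two structures is the group on C7: the 4-methylphenyl member carries a 4-methylphenyl group there, the acetyl(methyl)amino member an acetyl(methyl)amino group, attached through its nitrogen. On the left-hand side of each reaction stand two separate molecules. One is the pyrone, a six-membered ring with a carbonyl group. Round the ring from the carbonyl carbon stand C2, C6, C3, C9 and the ring oxygen. The other is an alkene with its double bond between C7 and C5, and C5 is a methylene end. On the right-hand side stands a single molecule, a bridged bicyclic lactone. For both members, that right-hand side has two bonds that the left-hand side lacks, C2-C7 and C9-C5. No bond between two atoms is gone: C2-C6, C3-C9 and C7-C5 each drops to a single bond, and C6-C3 rises to a double bond. The changed group sits directly on an atom whose bonds change. On the left-hand side its carbon, C7, is an alkene carbon; on the right-hand side C7 is a ring carbon bonded to C2 and C5, at one end of a new bond.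

The structures of reactants and products were optimised once, at B3LYP-D3(BJ)/def2-SVP, and their harmonic frequencies come from that level too; what is compared throughout is the reaction energy at B3LYP-D3(BJ)/def2-SVP in the gas phase; lower means more negative or less positive, and a lower member is named only where the two differ by more than 1.0 kcal/mol; for both members the reaction energy is taken between the separate, relaxed molecules of the two sides, right-hand side less left-hand side; the conditions behind a free energy are an ideal gas at 1 atm for each molecule, and 298.15 K; a product that is one molecule has less free motion than the two reactants had, and only the free energy counts that loss of entropy. The 4-methylphenyl member has a reaction energy of -23.3 kcal/mol in electronic energy, the acetyl(methyl)amino member one of -18.8 kcal/mol; the difference comes to 4.5 kcal/mol, and the lower value belongs to the 4-methylphenyl member. In free energy, -4.6 kcal/mol is computed as the reaction energy of the 4-methylphenyl member, -0.8 kcal/mol as that of the acetyl(methyl)amino member; the two differ by 3.8 kcal/mol, with the 4-methylphenyl member the lower. The difference, the acetyl(methyl)amino member's reaction energy less the 4-methylphenyl member's, is what a formal exchange would cost or give: the acetyl(methyl)amino member's reaction forwards together with the 4-methylphenyl member's backwards. From electronic energy to free energy, +18.7 kcal/mol is the shift of the 4-methylphenyl member's reaction energy and +18.0 kcal/mol that of the acetyl(methyl)amino member's; the difference reads +4.5 kcal/mol in electronic energy and +3.8 kcal/mol in free energy and so changes by 0.7 kcal/mol. The count for this class covers 168 pairs built from 123 reactions: the median sizes are 18.7 kcal/mol for the shift of a reaction energy and 0.3 kcal/mol for the change of a difference; in eight pairs out of ten the change stays at 0.7 kcal/mol or less; 118 pairs can be ranked in electronic energy, and in free energy the ranking is unchanged in 105, reversed in none and lost, as too close, in 13; this pair was itself counted for the class. For a pair of the class that was not counted, carry the difference in electronic energy over unchanged; eight times out of ten the difference in free energy lies within 0.7 kcal/mol of that; in 105 of the 118 ranked pairs the lower member stays the same; a difference changes by 0.3 kcal/mol in the median, a reaction energy on its own shifts by 18.7 kcal/mol: at least twice as much; the accuracy of the harmonic treatment is not what these counts test. This pair: a change of 0.7 kcal/mol in the difference, within the 0.7 kcal/mol that covers eight pairs in ten; the ranking is the same both times: the 4-methylphenyl member lies lower in electronic energy and in free energy.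

How often such an estimate holds was counted on some computed cases of the class; for further cases it may hold less often.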